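`C[N+:7](=[CH2:1])[N-:4]C(=O)C(F)(F)F.[CH2:6]=[CH2:9]`

Let us start with what is on the board. N7 carries a methyl group and a double bond to the methylene end C1. Its neighbour N4 carries the formal negative charge and a trifluoroacetyl group. The other molecule is ethylene, with only hydrogen on C6 and C9. Written out, the step is `C[N+:7](=[CH2:1])[N-:4]C(=O)C(F)(F)F.[CH2:6]=[CH2:9]>>C[N:7]1[CH2:1][CH2:6][CH2:9][N:4]1C(=O)C(F)(F)F`. As drawn, from left to right, this step is a 1,3-dipolar cycloaddition of an azomethine imine to an alkene. C1-C6 forms and N4-C9 forms, while C1-N7 drops to a single bond and C6-C9 drops to a single bond. The product is a five-membered ring with its two nitrogens side by side.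

What does the drawing lead us to look for? The forecaster reasoned that the trifluoroacetyl group would draw the negative charge into its carbonyl. It reasoned that this would make the molecule less nucleophilic toward ethylene. The forecaster expected ethylene to distort and the ends of its partner to bend toward the forming bonds. It judged that this bending would cost somewhat more than in the parent dipole. The forecaster argued that two new sigma bonds in place of two pi bonds would make the step exothermic. It expected the lost delocalization into the trifluoroacetyl group and the eclipsing in the saturated ring to give some of that back.

Now we fix our terms: what follows is electronic energy at ωB97M-V/def2-TZVP on geometries from B3LYP-D3(BJ)/def2-SVP in the gas phase, with each barrier counted from the separated molecules, wherever nothing else is named. The climb to the saddle point comes to a barrier of 10.3 kcal/mol in electronic energy above the separated molecules at ωB97M-V/def2-TZVP//B3LYP-D3(BJ)/def2-SVP in the gas phase. The blind forecast of 17.0 kcal/mol for the barrier in electronic energy above the separated molecules at ωB97M-V/def2-TZVP//B3LYP-D3(BJ)/def2-SVP in the gas phase was 6.7 kcal/mol too high.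

That is one number for this saddle point, so let us walk through the others. Zero-point energy is the energy of vibration that a molecule retains even in its lowest vibrational state. Adding it, we write a barrier of 12.2 kcal/mol in electronic energy with zero-point energy above the separated molecules at ωB97M-V/def2-TZVP//B3LYP-D3(BJ)/def2-SVP in the gas phase. Enthalpy brings us to a barrier of 11.3 kcal/mol in enthalpy above the separated molecules at ωB97M-V/def2-TZVP//B3LYP-D3(BJ)/def2-SVP in the gas phase. Free energy comes next, with a barrier of 24.1 kcal/mol in free energy (harmonic, 1 atm) above the separated molecules at ωB97M-V/def2-TZVP//B3LYP-D3(BJ)/def2-SVP in the gas phase. Treating the low modes after Grimme, we reach a barrier of 23.9 kcal/mol in free energy (low modes after Grimme, 1 atm) above the separated molecules at ωB97M-V/def2-TZVP//B3LYP-D3(BJ)/def2-SVP in the gas phase. The standard state is the last entry in this column, and there we note a barrier of 22.0 kcal/mol in free energy (low modes after Grimme, 1 M) above the separated molecules at ωB97M-V/def2-TZVP//B3LYP-D3(BJ)/def2-SVP in the gas phase.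

Where does the count begin? The reactant end of the path is a complex of the two partners, and from that minimum we find a barrier of 9.7 kcal/mol in electronic energy above the complex of the two partners at ωB97M-V/def2-TZVP//B3LYP-D3(BJ)/def2-SVP in the gas phase. The same zero carries a barrier of 13.4 kcal/mol in free energy (low modes after Grimme, 1 atm) above the complex of the two partners at ωB97M-V/def2-TZVP//B3LYP-D3(BJ)/def2-SVP in the gas phase.

Where does the step lead? The path ends with a reaction energy that comes to -44.9 kcal/mol in electronic energy between the minima at the two ends of the path at ωB97M-V/def2-TZVP//B3LYP-D3(BJ)/def2-SVP in the gas phase. The geometry method gives a reaction energy that comes to -42.5 kcal/mol in electronic energy between the minima at the two ends of the path at B3LYP-D3(BJ)/def2-SVP in the gas phase. The separate molecules give a reaction energy that comes to -47.9 kcal/mol in electronic energy between the separate, relaxed molecules of the two sides at ωB97M-V/def2-TZVP//B3LYP-D3(BJ)/def2-SVP in the gas phase. The blind forecast of -36.0 kcal/mol for the reaction energy in electronic energy between the separate, relaxed molecules of the two sides at ωB97M-V/def2-TZVP//B3LYP-D3(BJ)/def2-SVP in the gas phase was 11.9 kcal/mol too high.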